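Groups at the reacting atoms, read straight off the drawing: `COC(=O)[CH:8]=[N+:6]=[N-:3].NC(=O)[CH:1]=[CH2:2]>>COC(=O)[C@@H:8]1[N:6]=[N:3][CH2:2][C@H:1]1C(N)=O`. On the left-hand molecule, C8 carries one hydrogen and a methyl ester group, joined through the ester's carbonyl carbon. C8 is double-bonded to N6, N6 is double-bonded to N3, and the formal charges sit on those two nitrogens: plus on N6, minus on N3. N3 is the terminal atom and bears nothing else. On the other molecule, C1 carries one hydrogen and an amide group, again joined through the carbonyl carbon, with an unsubstituted nitrogen on that carbonyl. C2 is the methylene end of the double bond and bears two hydrogens and no group. So one carbonyl group stands right on C8 and one right on C1, while C2 and N3 have none.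

The step drawn here, read from left to right, is a 1,3-dipolar cycloaddition of a diazo compound to an alkene.

Now the account, atom by atom. C8-C1 forms: the ester-bearing carbon joins the amide-bearing carbon. N3-C2 forms: the terminal nitrogen joins the methylene end. Those are the two new bonds. C8-N6 drops to a single bond, and C1-C2 drops to a single bond. N6-N3 is drawn double on both sides of the arrow, so the drawing alone shows no change there. No bond is drawn as breaking, no atom leaves, and the product holds every atom of both starting molecules.

Walking round the product: C8, N6, N3, C2, C1, and back to C8. Both nitrogens sit in that ring, joined to each other, with N6 on C8 and N3 on C2. The drawing of the product has no formal charges. C8 keeps its ester group and one hydrogen, C1 keeps its amide group and one hydrogen, so the two groups end up on neighbouring ring carbons. C2 is now a ring methylene between N3 and C1. C8 and C1 are both drawn as stereocentres. The ester and amide atoms carry no labels and are drawn unchanged from left to right.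

At the saddle point the reacting atoms form a ring of five atoms: C8, N6, N3, C2 and C1. The question for the path is how far the two forming bonds, C8-C1 and N3-C2, have come at that point.

A bond's progress is the share made of its change in Wiberg bond order from end to end of the path; the energies, electronic, in the gas phase, at B3LYP-D3(BJ)/def2-SVP, count from the complex of the two partners. The barrier comes to 21.3 kcal/mol, the reaction energy to -18.6 kcal/mol. The saddle point in numbers: C8-C1 2.23 Å (bond order 0.34) and N3-C2 2.12 Å (bond order 0.39). 37%: so far, on the mean, the two forming bonds have come at the saddle point; over 657 steps of the class, computed alike, the median is 34%, and the middle eight tenths run from 27% to 39%: this step lies inside that span. Up to a reaction energy of -23.3 kcal/mol, their median, these steps make up the more downhill half, with saddle points at a median of 32%; the other half at 37%: in this class the bonds have come less far at the saddle points of the more downhill steps; this step is of the less downhill half. Three classes, computed alike and ordered by their median reaction energies, each with that median and, behind it, the median of how far the bonds have come at its saddle points: an epoxidation of an alkene by a peracid (the Prilezhaev reaction), 120 steps: -52.6 kcal/mol, 28%; this step's class, 657 steps: -23.3 kcal/mol, 34%; a [2+2] cycloreversion of a beta-lactam to an alkene and an isocyanate, 34 steps: +13.8 kcal/mol, 66%. On a next step of this step's class allow for 7 points to either side of the class's median: eight of ten or more of its steps lie within that; less far the more downhill that next step is. For steps of this kind the more reliable ωB97M-V/def2-TZVP puts the reaction energy about 8 kcal/mol lower than B3LYP-D3(BJ)/def2-SVP does, which would make it about -27 kcal/mol for this step. At ωB97M-V/def2-TZVP the median reaction energy for this step's class would be about -31 kcal/mol in place of -23.3 kcal/mol.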